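`Br[C:5]([CH:8]=[CH2:3])=[CH2:1].FC[CH:6]=[O:7]>>FC[C@@H:6]1[CH2:1][C:5](Br)=[CH:8][CH2:3][O:7]1`

`Br[C:5]([CH:8]=[CH2:3])=[CH2:1].COC(=O)OC[CH:6]=[O:7]>>COC(=O)OC[C@@H:6]1[CH2:1][C:5](Br)=[CH:8][CH2:3][O:7]1`

One class holds both reactions shown: taken from left to right as drawn, either one is a hetero-Diels-Alder reaction of a diene with a heterodienophile.

One group separates these two reactions: the fluoro member has a fluorine atom where the methoxycarbonyloxy member has a methoxycarbonyloxy group, attached through its single-bonded oxygen. On the left-hand side of each reaction stand two molecules: a bromodiene with bromine on C5 and double bonds at C1-C5 and C8-C3, and an aldehyde with its carbon-oxygen double bond at C6-O7. On the right-hand side stands one molecule, with a six-membered ring made of O7, C6, C1, C5, C8 and C3.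

For both members, the right-hand side has two bonds that the left-hand side lacks: C1-C6 forms and C3-O7 forms, and these two close the ring. Three double bonds are gone: C1-C5, C8-C3 and C6-O7 each drop to a single bond. C5-C8 rises to a double bond, the one double bond in the new ring.

The changed group stands on none of these atoms. On the left-hand side it sits on the methylene carbon attached to the aldehyde carbon C6. On the right-hand side it sits on that same methylene carbon, now a side chain on ring atom C6.

The reaction energies compared are electronic ones, for the gas phase; two reaction energies within 1.0 kcal/mol of each other are too close to call; otherwise the more negative one is named as the lower; both reaction energies are defined alike: the difference between the separate, relaxed molecules of the two sides, with the left-hand side subtracted; the structures of reactants and products were optimised once, at B3LYP-D3(BJ)/def2-SVP, and both levels use them.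

For the reaction energy at B3LYP/def2-SVP the calculation returns -26.3 kcal/mol for the fluoro member and -23.9 kcal/mol for the methoxycarbonyloxy member: a difference of 2.4 kcal/mol, and the fluoro member lies lower.

Taken at B3LYP-D3(BJ)/def2-SVP, the reaction energy is -31.4 kcal/mol in the fluoro member's case and -30.8 kcal/mol in the methoxycarbonyloxy member's; with a difference of 0.6 kcal/mol no lower member is named.

Subtracting the fluoro member's reaction energy from the methoxycarbonyloxy member's gives the energy of a formal exchange: the methoxycarbonyloxy member's reaction forwards, the fluoro member's backwards.

Between B3LYP/def2-SVP and B3LYP-D3(BJ)/def2-SVP the shifts in reaction energy are -5.1 kcal/mol for the fluoro member, -6.9 kcal/mol for the methoxycarbonyloxy member: the difference goes from +2.4 kcal/mol to +0.6 kcal/mol, a change of 1.8 kcal/mol.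

For this class the count runs over 1,499 pairs, which draw on 1,358 reactions: the median shift of a reaction energy is 6.8 kcal/mol in size, the median change of a difference 0.4 kcal/mol; eight in ten differences change by 1.3 kcal/mol or less; ranking is possible at B3LYP/def2-SVP for 1,148 pairs: at B3LYP-D3(BJ)/def2-SVP the ranking comes out the same in 1,013, opposite in 6, too close to call in 129; this pair is one of the pairs counted for the class.

On a further pair from this class, estimate the difference at B3LYP-D3(BJ)/def2-SVP by the one at B3LYP/def2-SVP; eight times out of ten the two lie within 1.3 kcal/mol; of the 1,148 ranked pairs the ranking survives in 1,013; single reaction energies are shifted at least twice as much, 6.8 kcal/mol against 0.4 kcal/mol in the median; the 1.3 kcal/mol reflects how the differences scatter, not how accurate either level is.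

The rule, applied to this pair, misses by 1.8 kcal/mol, outside the 1.3 kcal/mol allowed; and a ranking is possible at B3LYP/def2-SVP (the fluoro member lower) but not at B3LYP-D3(BJ)/def2-SVP.

How often such an estimate holds was counted on some computed cases of the class; for further cases it may hold less often.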